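`C[C@H:2]([CH:4]=[CH2:7])[O:6][C:8](C)=[CH2:5]`

Let us draw the ring in which the bonds change: C2, C4, C7, C5, C8 and O6, six atoms that meet as a ring only at the saddle point, where the calculation finds a boat. The starting molecule is `C[C@H:2]([CH:4]=[CH2:7])[O:6][C:8](C)=[CH2:5]`. C2 bears a methyl group and is bonded to O6; O6 is bonded to C8, which bears the other methyl group and the methylene end C5. On the other side of C2 we have the vinyl group, C4 and then C7.

Now we walk round. The two methylene ends, C5 and C7, are unconnected in the reactant, and C5-C7 forms. Across the ring, O6-C2 breaks. The four remaining bonds trade places in the drawing. C8-O6 rises to a double bond, which leaves a ketone. C2-C4 rises to a double bond. C5-C8 drops to a single bond, and C4-C7 drops to a single bond. What we write on the right of the board is `C/[CH:2]=[CH:4]\[CH2:7][CH2:5][C:8](C)=[O:6]`.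

The saddle point and the minima on both sides were optimised at B3LYP-D3(BJ)/def2-SVP; each further level is a single point on those structures. Two questions stand on the board. How high is the barrier at the level of the optimisation? And how does the number differ when the other levels are put on the same structures?

One convention for us all: energies are given in electronic energy at B3LYP-D3(BJ)/def2-SVP in the gas phase, unless something else is named, and a barrier is counted from the reactant at its lowest located minimum. For this step we then write down a barrier in electronic energy above the reactant at its lowest located minimum at B3LYP-D3(BJ)/def2-SVP in the gas phase that comes to 28.8 kcal/mol. Beside it goes a reaction energy in electronic energy between the separate, relaxed molecules of the two sides at B3LYP-D3(BJ)/def2-SVP in the gas phase that comes to -19.8 kcal/mol.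

We take next the level that keeps the basis set of the optimisation. Here the boat saddle point carries a barrier in electronic energy above the reactant at its lowest located minimum at PBE0-D3(BJ)/def2-SVP//B3LYP-D3(BJ)/def2-SVP in the gas phase that comes to 31.9 kcal/mol. Set against our starting value, in electronic energy in the gas phase, the change from B3LYP-D3(BJ)/def2-SVP to PBE0-D3(BJ)/def2-SVP//B3LYP-D3(BJ)/def2-SVP raises the barrier, counted from the reactant at its lowest located minimum, by 3.1 kcal/mol. For the two sides we note a reaction energy in electronic energy between the separate, relaxed molecules of the two sides at PBE0-D3(BJ)/def2-SVP//B3LYP-D3(BJ)/def2-SVP in the gas phase that comes to -21.4 kcal/mol.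

Then comes the remaining level on our board. It yields a barrier in electronic energy above the reactant at its lowest located minimum at M06-2X/def2-TZVP//B3LYP-D3(BJ)/def2-SVP in the gas phase that comes to 36.6 kcal/mol. The ketone side comes with a reaction energy in electronic energy between the separate, relaxed molecules of the two sides at M06-2X/def2-TZVP//B3LYP-D3(BJ)/def2-SVP in the gas phase that comes to -16.9 kcal/mol. As for the difference in the barrier, in electronic energy in the gas phase, the change from B3LYP-D3(BJ)/def2-SVP to M06-2X/def2-TZVP//B3LYP-D3(BJ)/def2-SVP raises the barrier, counted from the reactant at its lowest located minimum, by 7.8 kcal/mol.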